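Which groups sit on the reacting atoms of `Fc1ccccc1[C@H:2]([CH:4]=[CH2:7])[O:9][C:3](C(Cl)(Cl)Cl)=[NH:6]>>Fc1ccccc1/[CH:2]=[CH:4]\[CH2:7][NH:6][C:3](C(Cl)(Cl)Cl)=[O:9]`? C2 bears the ortho-fluorophenyl ring, O9 and the vinyl unit C4-C7. C3 bears the trichloromethyl group, O9 and N6. On the right of the arrow, the ring and C7 stand cis across the C2-C4 double bond.

The step drawn here, read from left to right, is a [3,3]-sigmatropic rearrangement of an allylic imidate to an amide (the Overman type).

Which bonds have to change? N6-C7 forms and O9-C2 breaks. C3-O9 and C2-C4 each rise to a double bond, while N6-C3 and C4-C7 each drop to a single bond. The reacting atoms form a ring of six atoms, a chair.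

What would the structures alone lead one to expect? The forecaster reasoned, mistakenly, that the trichloromethyl group would strengthen the push from N6, which this electron-withdrawing group in fact weakens. It thought that the aryl ring would stabilise cationic character at C2. The forecaster argued that a cis alkene in a chair would force the ring into a pseudo-axial seat, and that this would cost energy. For the overall change, the forecaster reasoned that an amide would be much more stable than an imidate. It expected conjugation of the new alkene with the ring to help, and it expected the cis geometry to take some of that back.

Before any figure can mean anything, the convention has to be fixed: the level is ωB97M-V/def2-TZVP//B3LYP-D3(BJ)/def2-SVP in the gas phase and the energies are given in electronic energy, unless something else is named; a barrier is counted from the reactant at its lowest located minimum.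

How high is the climb, then? The calculation puts the step at a 37.6 kcal/mol barrier in electronic energy above the reactant at its lowest located minimum at ωB97M-V/def2-TZVP//B3LYP-D3(BJ)/def2-SVP in the gas phase. The blind forecast of 28.0 kcal/mol for the barrier in electronic energy above the reactant at its lowest located minimum at ωB97M-V/def2-TZVP//B3LYP-D3(BJ)/def2-SVP in the gas phase lies 9.6 kcal/mol under the calculated value.

Does that figure depend on where the count begins? The other starting point here is the end of the path itself, which yields a 37.6 kcal/mol barrier in electronic energy above the minimum at the reactant end of the path at ωB97M-V/def2-TZVP//B3LYP-D3(BJ)/def2-SVP in the gas phase.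

And what if the geometries stay and only the energy method is exchanged? With the saddle point and the minima on both sides kept as optimised at B3LYP-D3(BJ)/def2-SVP, the barrier in electronic energy above the reactant at its lowest located minimum in the gas phase comes to 30.2 kcal/mol at B3LYP-D3(BJ)/def2-SVP, 38.5 kcal/mol at ωB97X-D/def2-SVP, 37.8 kcal/mol at ωB97X-D/def2-TZVP and 37.6 kcal/mol at ωB97M-V/def2-TZVP. Taken one at a time, in electronic energy in the gas phase, the change from B3LYP-D3(BJ)/def2-SVP to ωB97X-D/def2-SVP//B3LYP-D3(BJ)/def2-SVP raises the barrier, counted from the reactant at its lowest located minimum, by 8.3 kcal/mol. For the next entry, in electronic energy in the gas phase, the change from B3LYP-D3(BJ)/def2-SVP to ωB97X-D/def2-TZVP//B3LYP-D3(BJ)/def2-SVP raises the barrier, counted from the reactant at its lowest located minimum, by 7.6 kcal/mol.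

Where does the step lead? The path ends at a -18.5 kcal/mol reaction energy in electronic energy between the minima at the two ends of the path at ωB97M-V/def2-TZVP//B3LYP-D3(BJ)/def2-SVP in the gas phase. The geometry's own level has a -23.3 kcal/mol reaction energy in electronic energy between the minima at the two ends of the path at B3LYP-D3(BJ)/def2-SVP in the gas phase. A further count yields a -19.4 kcal/mol reaction energy in electronic energy between the separate, relaxed molecules of the two sides at ωB97M-V/def2-TZVP//B3LYP-D3(BJ)/def2-SVP in the gas phase. The blind forecast of -16.0 kcal/mol for the reaction energy in electronic energy between the separate, relaxed molecules of the two sides at ωB97M-V/def2-TZVP//B3LYP-D3(BJ)/def2-SVP in the gas phase lies 3.4 kcal/mol over the calculated value.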